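`COc1ccc([C:9]#[CH:4])cc1.C[S:7][OH:8]`

The single change sits on C9 of the terminal alkyne: a 4-methoxyphenyl group in one member, a trifluoromethyl group in the other. The 4-methoxyphenyl member is drawn as `COc1ccc([C:9]#[CH:4])cc1.C[S:7][OH:8]>>COc1ccc(/[CH:9]=[CH:4]/[S@:7](C)=[O:8])cc1`, and the trifluoromethyl member as `FC(F)(F)[C:9]#[CH:4].C[S:7][OH:8]>>C[S@@:7](/[CH:4]=[CH:9]/C(F)(F)F)=[O:8]`. The second molecule, `CSO`, is the same in both.

Reading the two drawings, C9-H8 forms, C4-S7 forms and O8-H8 breaks. The varied group therefore stands directly on an atom that gains a bond, and C4 is its neighbour. What does this one change do to the barrier? At the transition state, what becomes of the bond at C9, of the bond that supplies its hydrogen, and of the bond at the neighbouring carbon? Where does each reaction end?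

The barrier comes first. For the energies, what follows is electronic energy at ωB97M-V/def2-TZVP on geometries from B3LYP-D3(BJ)/def2-SVP in the gas phase wherever nothing else is named, with each barrier counted from the separated molecules. In the calculation, from the trifluoromethyl member to the 4-methoxyphenyl member the barrier in electronic energy above the separated molecules at ωB97M-V/def2-TZVP//B3LYP-D3(BJ)/def2-SVP in the gas phase goes up by 6.3 kcal/mol, from 8.7 kcal/mol to 15.0 kcal/mol. The method behind the geometries gives its own pair: the barrier in electronic energy above the separated molecules at B3LYP-D3(BJ)/def2-SVP in the gas phase for the trifluoromethyl member, 3.3 kcal/mol, is lower than that for the 4-methoxyphenyl member, 9.5 kcal/mol.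

Now the transition states, and where each stands on its path. For what follows, the bond orders are of Wiberg's kind, in the IAO basis, at B3LYP-D3(BJ)/def2-SVP. On position, the transition state is early in both members.

The group stands on C9. How long is C9-H8 in each structure, and how far has it come? The optimised structures have it this way: C9-H8 at the transition state of the 4-methoxyphenyl member, 1.48 Å, is shorter than that bond at the transition state of the trifluoromethyl member, 1.61 Å. As for bond order, the share of its change in bond order that C9-H8 has made at the transition state of the trifluoromethyl member, 25%, is smaller than that at the transition state of the 4-methoxyphenyl member, 35%.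

H8 reaches C9 from O8. How far has O8-H8 gone? At the saddle points, O8-H8 at the transition state of the 4-methoxyphenyl member, 1.15 Å, is longer than that bond at the transition state of the trifluoromethyl member, 1.07 Å. In bond order, the share of its change in bond order that O8-H8 has made at the transition state of the trifluoromethyl member, 26%, is smaller than that at the transition state of the 4-methoxyphenyl member, 36%.

That leaves the bond on the neighbouring carbon. What has happened at C4-S7? Here the two members are about the same in the C4-S7 distance and the share of its change in bond order that C4-S7 has made, all at the transition state.

How do the bonds stand within each member? For the trifluoromethyl group, at the transition state of the trifluoromethyl member, C4-S7 is further along than C9-H8, and C4-S7 is further along than O8-H8 at the transition state of the trifluoromethyl member. Between the two bonds that share H8, at the transition state of the trifluoromethyl member, O8-H8 and C9-H8 are about equally far along. For the 4-methoxyphenyl group, at the transition state of the 4-methoxyphenyl member, O8-H8 and C9-H8 are about equally far along.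

Where does each reaction end? Both finish at a vinyl sulfoxide, with S7 bound to C4, O8 and its methyl group. For the two ends of the path, the reaction energy in electronic energy between the separate, relaxed molecules of the two sides at ωB97M-V/def2-TZVP//B3LYP-D3(BJ)/def2-SVP in the gas phase for the 4-methoxyphenyl member, -31.2 kcal/mol, is higher than that for the trifluoromethyl member, -37.9 kcal/mol.

Does the C9-H8 distance at the transition state go along with the barrier here?

In this pair the lower barrier in electronic energy above the separated molecules at ωB97M-V/def2-TZVP//B3LYP-D3(BJ)/def2-SVP in the gas phase goes with the longer C9-H8 distance at the transition state.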